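Start at the reactant end of the path, where no bond has started to change and the five-membered ring is still closed. The step as drawn: `O=[c:6]1[o:3][c:1](-c2ccc(OC(F)(F)F)o2)[n:9][s:4]1>>O=[C:6]=[O:3].FC(F)(F)Oc1ccc([C:1]#[N+:9][S-:4])o1`. As drawn, from left to right, this step is a loss of carbon dioxide from a 1,3,4-oxathiazol-2-one to a nitrile sulfide.

Note to later me: walk round the ring atom by atom. C6 is the carbonyl carbon; it holds the exocyclic oxygen, and its ring neighbours are O3 and S4. O3 links C6 to C1. C1 is the ring carbon that bears the substituent, and its other ring neighbour is N9. N9 joins C1 to S4, and S4 is bonded to N9 and C6. That gives five ring atoms, three of them heteroatoms: O3, N9 and S4.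

Now the groups. The group on C1 is a furan ring, attached through a furan carbon next to the furan oxygen. The furan's other carbon next to that oxygen carries a trifluoromethoxy group, an oxygen bonded to a carbon with three fluorines. O3, N9 and S4 bear no group at all. C6 bears just the exocyclic oxygen.

Two bonds of the ring break: C1-O3 and S4-C6. C6-O3 links them on one side of the ring. The bond from nitrogen to sulfur stays in place in the drawn product. No new bond appears between atoms that started apart.

Then the fragments. C6, O3 and the carbonyl oxygen leave as carbon dioxide, `O=[C:6]=[O:3]`, in which C6-O3 rises to a double bond. C1, N9 and S4 stay with the furan as the nitrile sulfide, `FC(F)(F)Oc1ccc([C:1]#[N+:9][S-:4])o1`, in which C1-N9 rises to a triple bond, with a formal plus charge on N9 and a formal minus charge on S4.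

Tally per atom. C1 parts from O3 and keeps N9 and the furan carbon. C6 parts from S4 and keeps its two oxygens. O3 ends up terminal on C6, and S4 ends up terminal on N9.

One ring molecule goes in and two molecules come out, with the furan ring as the sole ring among them. Where on the path between the two ends does the saddle point lie?

A bond's progress is the share made of its change in Wiberg bond order from end to end of the path; the energies, electronic, in the gas phase, at B3LYP-D3(BJ)/def2-SVP, count from the minimum at the reactant end of the path. The barrier comes to 35.5 kcal/mol, the reaction energy to +7.7 kcal/mol. The saddle point has C1-O3 at 2.03 Å (bond order 0.28) and S4-C6 at 2.20 Å (bond order 0.52). The 210 steps of its class, computed alike, have a median of 62% for how far the two breaking bonds have come at the saddle point, and eight of ten lie between 61% and 63%; here it is 61% on the mean: this step lies at the lower edge of that span, within a point of its end. Of these steps the half with a reaction energy of +8.4 kcal/mol or under has its saddle points at a median of 62%, the other half at 62%: within a point of each other: in this class the two halves do not part; this step is of the less uphill half. The 159 classes computed alike, cut in three by their median reaction energies: in the most downhill third (-108.0 kcal/mol to -34.6 kcal/mol) the classes' saddle points lie at a median of 26%, in the middle third at 39%, in the third at the uphill end (-9.5 kcal/mol to +38.3 kcal/mol) at 51%; this step's class, at +8.4 kcal/mol, is of the last third; for related steps textbooks know this direction, the more downhill the earlier the saddle point, as the Hammond postulate. Of every 100 steps of this step's class 100 have the bond in C1-O3's place further along at the saddle point, 0 the one in S4-C6's place, and in 0 the two are level or no call can be made; in this step C1-O3 is the further along. Eight of ten or more of the steps of this step's class keep within one point of its median; allow for as much on a next step of the class. On the same geometries the more reliable ωB97M-V/def2-TZVP gives this step a barrier of 43.7 kcal/mol and a reaction energy of +18.0 kcal/mol. At ωB97M-V/def2-TZVP the median reaction energy for this step's class would be about +17 kcal/mol in place of +8.4 kcal/mol.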